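Which bonds have to be made and broken in `CC(=O)O[C:5]1=[CH:9][C:8](=O)[C@H:4]1Cl>>CC(=O)O/[C:5]([CH:9]=[C:8]=O)=[CH:4]/Cl`? Go through them with me. C8-C4 breaks. C8-C9 rises to a double bond, C5-C4 rises to a double bond, and C9-C5 drops to a single bond. No bond forms between atoms that were apart at the start, and one breaks, while three change their order.

Where do you find these atoms? On the left, C4, C5, C9 and C8 make up a four-membered ring, with chlorine and hydrogen on C4, the ester group on C5 and the ketone oxygen on C8. On the right, the ring is gone: you have an open chain, with the chlorine on its one end and the oxygen of the ketene on the other.

The step drawn here, read from left to right, is an electrocyclic ring opening of a cyclobutenone to a vinylketene.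

Now to the energies. The level is B3LYP-D3(BJ)/def2-SVP in the gas phase and the energies are given in electronic energy, unless something else is named; a barrier is counted from the reactant at its lowest located minimum. The saddle point and the minima on both sides were optimised at B3LYP-D3(BJ)/def2-SVP, and each of the other levels you meet here is a single point on those geometries. What does that leave open? How high is the barrier at each level, and how far does each level stand from the geometry's own?

Start at home, where the calculation finds a barrier of 29.7 kcal/mol in electronic energy above the reactant at its lowest located minimum at B3LYP-D3(BJ)/def2-SVP in the gas phase. For the single points, begin with a barrier of 31.8 kcal/mol in electronic energy above the reactant at its lowest located minimum at PBE0-D3(BJ)/def2-TZVP//B3LYP-D3(BJ)/def2-SVP in the gas phase. Next comes a barrier of 33.0 kcal/mol in electronic energy above the reactant at its lowest located minimum at M06-2X/6-311+G(d,p)//B3LYP-D3(BJ)/def2-SVP in the gas phase. Then you have a barrier of 32.9 kcal/mol in electronic energy above the reactant at its lowest located minimum at ωB97M-V/def2-TZVP//B3LYP-D3(BJ)/def2-SVP in the gas phase. The list closes with a barrier of 35.2 kcal/mol in electronic energy above the reactant at its lowest located minimum at ωB97X-D/def2-SVP//B3LYP-D3(BJ)/def2-SVP in the gas phase.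

And the two ends of the step, the ring and the chain? Here you start from a -1.9 kcal/mol reaction energy in electronic energy between the separate, relaxed molecules of the two sides at B3LYP-D3(BJ)/def2-SVP in the gas phase. The single points begin with a 3.0 kcal/mol reaction energy in electronic energy between the separate, relaxed molecules of the two sides at PBE0-D3(BJ)/def2-TZVP//B3LYP-D3(BJ)/def2-SVP in the gas phase. Beside it stands a 1.2 kcal/mol reaction energy in electronic energy between the separate, relaxed molecules of the two sides at M06-2X/6-311+G(d,p)//B3LYP-D3(BJ)/def2-SVP in the gas phase. After that you read a 2.2 kcal/mol reaction energy in electronic energy between the separate, relaxed molecules of the two sides at ωB97M-V/def2-TZVP//B3LYP-D3(BJ)/def2-SVP in the gas phase. The fifth entry is a 3.0 kcal/mol reaction energy in electronic energy between the separate, relaxed molecules of the two sides at ωB97X-D/def2-SVP//B3LYP-D3(BJ)/def2-SVP in the gas phase.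

What separates each single point from the geometry's own level? Take the barriers again, in the same order. In electronic energy in the gas phase, the change from B3LYP-D3(BJ)/def2-SVP to PBE0-D3(BJ)/def2-TZVP//B3LYP-D3(BJ)/def2-SVP raises the barrier, counted from the reactant at its lowest located minimum, by 2.1 kcal/mol. For the next level, in electronic energy in the gas phase, the change from B3LYP-D3(BJ)/def2-SVP to M06-2X/6-311+G(d,p)//B3LYP-D3(BJ)/def2-SVP raises the barrier, counted from the reactant at its lowest located minimum, by 3.4 kcal/mol. Moving on, in electronic energy in the gas phase, the change from B3LYP-D3(BJ)/def2-SVP to ωB97M-V/def2-TZVP//B3LYP-D3(BJ)/def2-SVP raises the barrier, counted from the reactant at its lowest located minimum, by 3.2 kcal/mol. And for the final level, in electronic energy in the gas phase, the change from B3LYP-D3(BJ)/def2-SVP to ωB97X-D/def2-SVP//B3LYP-D3(BJ)/def2-SVP raises the barrier, counted from the reactant at its lowest located minimum, by 5.6 kcal/mol.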